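Faced with `O=C(C(F)(F)F)[C:7](=[CH2:1])[CH2:4][S:6][C:9]#[N:8]>>O=C(C(F)(F)F)[C:7]([CH2:1][N:8]=[C:9]=[S:6])=[CH2:4]`, the forecaster thought of six atoms reorganising in one coupled motion. The step drawn here, read from left to right, is a [3,3]-sigmatropic rearrangement of an allylic cyanate or thiocyanate to an isocyanate or isothiocyanate.

The structures show what has to change. In the reactant, C1, C7, C4, S6, C9 and N8 form an open chain of six atoms, with the trifluoroacetyl group on C7 and the cyano unit on S6. The new bond N8-C1 forms and S6-C4 breaks. C4-C7 rises to a double bond, C7-C1 drops to a single bond, C9-S6 rises to a double bond, and N8-C9 drops to a double bond.

The forecaster reasoned that the isothiocyanate should be the more stable of the two structures because its cumulated double bonds should be stronger than a carbon-sulfur single bond plus a carbon-nitrogen triple bond. It reasoned that bond breaking and bond forming would be coupled and that no charge should build up. The forecaster judged that the trifluoroacetyl group would neither stabilise nor destabilise the cyclic transition state much. The forecaster expected the barrier to rest on this coupling and on little else. For the geometry, the forecaster reasoned that N8-C1 should be fairly advanced because nitrogen is small and forms a short bond. It reasoned that S6-C4 should be clearly stretched since sulfur bonds should be long at the transition state. The forecaster concluded that the transition state should be central because the step should be exergonic with coupled but uneven bond changes.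

The calculation now takes these questions one at a time. In what comes next, energies are given in free energy (harmonic, 1 M) at PBE0-D3(BJ)/def2-TZVP//B3LYP-D3(BJ)/def2-SVP in the gas phase and a barrier is counted from the reactant at its lowest located minimum, unless something else is named. The optimised structure at the saddle point has a single imaginary frequency of 319i cm-1, and the path has a single stage. Between the two ends of the step stands a reaction energy of -8.0 kcal/mol at PBE0-D3(BJ)/def2-TZVP//B3LYP-D3(BJ)/def2-SVP in the gas phase, in free energy (harmonic, 1 M), between the reactant and the product, each at its lowest located minimum. Turning to the height of the step, with the saddle point and the minima on both sides kept as optimised at B3LYP-D3(BJ)/def2-SVP, the barrier in free energy (harmonic, 1 M) above the reactant at its lowest located minimum in the gas phase comes to 20.0 kcal/mol at B3LYP-D3(BJ)/def2-SVP, 25.4 kcal/mol at M06-2X/6-31G(d), 26.9 kcal/mol at ωB97X-D/6-311+G(d,p), 27.8 kcal/mol at ωB97X-D/def2-TZVP and 23.4 kcal/mol at PBE0-D3(BJ)/def2-TZVP. The blind forecast of 27.0 kcal/mol for the barrier in free energy (harmonic, 1 M) above the reactant at its lowest located minimum at PBE0-D3(BJ)/def2-TZVP//B3LYP-D3(BJ)/def2-SVP in the gas phase lies 3.6 kcal/mol over the calculated value.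

The geometry of the sulfur side comes next. The path begins with S6-C4 measuring 1.86 Å at the reactant end of the path. The saddle point has S6-C4 measuring 2.47 Å at the transition state, and the forecast of 2.45 Å for S6-C4 is 0.02 Å shorter than the calculated value and counts as a hit. On the nitrogen side, the same structure has N8-C1 measuring 2.04 Å. The forecast of 2.05 Å for N8-C1 is 0.01 Å longer than the calculated value and counts as a hit. The path then ends with N8-C1 measuring 1.43 Å at the product end of the path.

Lengths alone leave the electronic side of the step open, and bond orders speak to it. Here the charges are IAO charges and the bond orders are of Wiberg's kind, in the IAO basis, at B3LYP-D3(BJ)/def2-SVP. The saddle point carries a bond order of 0.37 for N8-C1 at the transition state and a bond order of 0.41 for S6-C4. Within the thiocyanate unit stand a bond order of 1.50 for C9-S6 and a bond order of 2.39 for N8-C9. The allyl frame has a bond order of 1.42 for C4-C7 and a bond order of 1.37 for C7-C1.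

How far have the two drawn bonds come? N8-C1 has covered 36% of the way to its product bond order, and S6-C4 has covered 57% of the way to its product bond order. Over both, the two forming and breaking bonds have made 47% of their change in bond order on average. The motion across the barrier can be read as well: of the stretching of the two forming and breaking bonds in the imaginary mode, N8-C1 makes up 70%. The calculation also assigns a synchronicity of 0.78 at the transition state. On the look of the transition state, the blind forecast that the transition state would be central holds: the transition state is central.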